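For the step `C=[C:8](C)[NH:4][CH:9](C)[N:5](C)N>>[H]/[N:4]=[CH:9]/C.C=[C:8](C)[N:5](C)N`, how high is the barrier above the reactant, and which of the bonds N5-C8 and C9-N5 is further along at the transition state? Give the answer in the following convention. The saddle point and the energies are the RGD1 data set's: electronic energies at B3LYP-D3/TZVP in the gas phase, each side as the set optimised it, each molecule on its own. The set assigned the saddle point to this reaction with a trained classifier and reports no path followed from it at a DFT level. Bond orders (Wiberg, IAO basis) and IAO charges are ours, at B3LYP-D3(BJ)/def2-SVP on the set's geometries.

Read the drawn structures. In the reactant, N4 bears a hydrogen and is bonded to the alkene carbon C8 and to C9. C9 carries a methyl group and is bonded to N5, the methylated nitrogen of the hydrazine unit. In the products, C8 is attached to N5, and N4 and C9 stand alone as an imine. So N5-C8 forms, N4-C8 breaks, C9-N5 breaks, and C9-N4 rises to a double bond. No hydrogen changes its place. The four reacting atoms N4, C8, N5 and C9 form a ring of four atoms at the transition state.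

What are the distances in that ring? The optimised saddle point has lengths of 1.61 Å for N5-C8 and 1.94 Å for N4-C8 and 1.61 Å for C9-N5 at the transition state.

How far has each bond to N5 changed there? By the computed bond orders, N5-C8 has made 69% of its change in bond order, and C9-N5 has made 22% of its change in bond order. The comparison asked for: at the transition state, C9-N5 is less advanced than N5-C8. For the remaining breaking bond, N4-C8 has made 60% of its change in bond order at the transition state.

How evenly are the changes shared, and where does the saddle point lie between the two sides? The analysis yields a synchronicity of 0.71 at the transition state, and this is a central transition state.

How high is the saddle point? The calculation finds a barrier of 72.6 kcal/mol above the reactant. What does the fragmentation cost or return? The two sides differ by a 14.4 kcal/mol reaction energy. For the back reaction there is a reverse barrier above the separate products that comes to 58.1 kcal/mol.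

The answer: a barrier of 72.6 kcal/mol above the reactant at B3LYP-D3/TZVP; N5-C8 further along than C9-N5 at the transition state.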